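`CO/[CH:9]=[CH:7]\[CH:4]=[CH2:8].N#C/[CH:5]=[CH:1]/Cl`

Before any energy, what can be read off the drawings? Each of the four reactions joins a diene to one and the same alkene, `N#C/[CH:5]=[CH:1]/Cl`. On that alkene C5 bears a cyano group and C1 bears a chlorine. On the diene, one terminal carbon, C8, is a plain methylene, and the other, C9, holds the group that varies. The varied group therefore stands directly on an atom that must take up a new bond. The labelled reaction of the methoxy member shows the numbering that all four share: `CO/[CH:9]=[CH:7]\[CH:4]=[CH2:8].N#C/[CH:5]=[CH:1]/Cl>>CO[C@H:9]1[CH:7]=[CH:4][CH2:8][C@H:1](Cl)[C@H:5]1C#N`.

What has to happen to these atoms? C8-C1 forms and C9-C5 forms, and the reacting atoms form a ring of six atoms at the transition state. C8-C4 drops to a single bond, C7-C9 drops to a single bond, C1-C5 drops to a single bond, and C4-C7 rises to a double bond. Each product is a six-membered ring with one double bond, and that double bond lies between C4 and C7. As drawn, the two new bonds are unlike. C9-C5 joins two carbons that both carry a group, whereas C8-C1 joins a methylene carbon to the carbon with the chlorine.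

What differs from member to member? Only the group on C9. The methoxy member reacts as the diene `[CH2:8]=[CH:4]/[CH:7]=[CH:9]\OC`, the cyano member as `[CH2:8]=[CH:4]/[CH:7]=[CH:9]\C#N`, the acetoxy member as `[CH2:8]=[CH:4]/[CH:7]=[CH:9]\OC(C)=O`, and the chloro member as `[CH2:8]=[CH:4]/[CH:7]=[CH:9]\Cl`. Sorted by the atom that touches C9, the four fall into three kinds. The methoxy and acetoxy groups are bound through oxygen; that oxygen carries a methyl carbon in the one and a carbonyl carbon in the other. The cyano group is bound through carbon, and that carbon is triply bonded to nitrogen. The chloro member has a lone chlorine on C9, the element that also sits on C1 of the alkene.

Can the structures say how high each barrier lies? A drawing holds no energy, and all it offers is an expectation. The forecaster reasoned that the cyano group would make the alkene electron-poor. It reasoned that the group on C9 would then decide how readily the diene would give up electron density. The forecaster expected the lowest barrier for the methoxy member because its oxygen lone pair should make it the strongest donor. The acetoxy member should come next because its carbonyl would drain part of that lone pair. The forecaster thought that chlorine would donate only feebly and pull density away inductively, and it expected a barrier higher again. The cyano group should withdraw strongly and leave the two partners mismatched, and that member should have the highest barrier of the four.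

What has to be settled now is the height of each climb, and every height needs a common footing: barriers are counted from the separated molecules; unless something else is named they are given in electronic energy, in the gas phase, at ωB97M-V/def2-TZVP//B3LYP-D3(BJ)/def2-SVP. The members are compared by their exo transition states, and the endo ones are left out. As to the four members, the blind forecast that the barriers would rise in the order the methoxy member, the acetoxy member, the chloro member and the cyano member holds as far as the calculation tells them apart: in rising order of the barrier in electronic energy above the separated molecules at ωB97M-V/def2-TZVP//B3LYP-D3(BJ)/def2-SVP in the gas phase: the methoxy member, 21.4 kcal/mol, and the acetoxy member, 22.3 kcal/mol, about the same; the cyano member, 27.7 kcal/mol, and the chloro member, 28.5 kcal/mol, about the same. How wide is the whole field? The calculation finds a range of 7.1 kcal/mol between the lowest and the highest value of the barrier in electronic energy above the separated molecules at ωB97M-V/def2-TZVP//B3LYP-D3(BJ)/def2-SVP in the gas phase in the series. Is that width tied to one method? Beside it stands a range of 7.2 kcal/mol between the lowest and the highest value of the barrier in electronic energy above the separated molecules at B3LYP-D3(BJ)/def2-SVP in the gas phase in the series.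

A barrier alone names no companion, and each candidate has to be tried in turn. Now the reaction energies. In rising order of the reaction energy in electronic energy between the separate, relaxed molecules of the two sides at ωB97M-V/def2-TZVP//B3LYP-D3(BJ)/def2-SVP in the gas phase: the acetoxy member, -48.4 kcal/mol; the chloro member, -46.5 kcal/mol; the methoxy member, -45.3 kcal/mol; the cyano member, -42.6 kcal/mol. Does the reaction energy go along with the barrier here? Among the four members, in three of the four pairs that differ in both, the lower barrier in electronic energy above the separated molecules at ωB97M-V/def2-TZVP//B3LYP-D3(BJ)/def2-SVP in the gas phase goes with the lower reaction energy between the separate, relaxed molecules of the two sides, in the other one with the higher.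

Next comes the transition state itself. For a measure of how far a bond has come, bond orders are Wiberg bond orders in the IAO basis, at B3LYP-D3(BJ)/def2-SVP. Where on the path does the saddle point lie? The transition state is early in all four members. What do the forming bonds show as a pair? On average the two forming bonds stand at 36% of their change in bond order at the transition state of the methoxy member, and on average the two forming bonds stand at 37% of their change in bond order at the transition state of the cyano member. The remaining two can stand beside those: on average the two forming bonds stand at 37% of their change in bond order at the transition state of the acetoxy member, and on average the two forming bonds stand at 37% of their change in bond order at the transition state of the chloro member.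

Does an average hide anything? Each forming bond has to be taken alone, member by member. C8-C1 stands at 55% of its change in bond order at the transition state of the methoxy member, and C9-C5 stands at 18% of its change in bond order. Then C8-C1 stands at 47% of its change in bond order at the transition state of the cyano member, and C9-C5 stands at 27% of its change in bond order. C8-C1 stands at 52% of its change in bond order at the transition state of the acetoxy member, and C9-C5 stands at 22% of its change in bond order. C8-C1 stands at 46% of its change in bond order at the transition state of the chloro member, and C9-C5 stands at 28% of its change in bond order. How evenly do the two bonds change at each saddle point? In rising order of the synchronicity at the transition state: the methoxy member, 0.49; the acetoxy member, 0.59; the cyano member, 0.73, and the chloro member, 0.75, about the same.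

Two questions remain, one for each forming bond. Does the share that C8-C1 has made go along with the barrier here? Among the four members, in every pair that differs in both, the lower barrier in electronic energy above the separated molecules at ωB97M-V/def2-TZVP//B3LYP-D3(BJ)/def2-SVP in the gas phase goes with the larger share of its change in bond order that C8-C1 has made at the transition state; in one further pair the barrier differs though that share does not. And the share that C9-C5 has made, does it go along with the barrier here? Among the four members, in every pair that differs in both, the lower barrier in electronic energy above the separated molecules at ωB97M-V/def2-TZVP//B3LYP-D3(BJ)/def2-SVP in the gas phase goes with the smaller share of its change in bond order that C9-C5 has made at the transition state; in one further pair the barrier differs though that share does not.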